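`O=[c:2]1[o:9][c:6](-c2ccco2)[n:5][s:7]1`

What has to happen to C6-O9 and S7-C2 in this step: `O=[c:2]1[o:9][c:6](-c2ccco2)[n:5][s:7]1>>O=[C:2]=[O:9].c1coc([C:6]#[N+:5][S-:7])c1`?

The step drawn here, read from left to right, is a loss of carbon dioxide from a 1,3,4-oxathiazol-2-one to a nitrile sulfide.

Two bonds break, C6-O9 and S7-C2. No pair of atoms that stands apart in the reactant is joined in the products. The reactant is one neutral molecule with two rings of five atoms each, the oxathiazolone ring and a furan ring, linked by a single bond. In the oxathiazolone ring, C2 carries an oxygen outside the ring through a double bond and is bonded to O9 and S7. O9 is bonded to C6, C6 to N5, and N5 to S7. C6 also bears the furan ring, joined through the furan carbon next to the furan oxygen. N5 and S7 carry no further group. The product side holds two separate molecules. One is carbon dioxide, with C2 at its centre and double bonds to O9 and to the oxygen outside the former ring. The other is the nitrile sulfide, a chain of C6, N5 and S7 with the furan ring on C6. C6-N5 is drawn there as a triple bond. N5 carries a formal positive charge, and S7, now bonded to N5 alone, a formal negative charge.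

One set of geometries, optimised at B3LYP-D3(BJ)/def2-SVP, serves both levels; reaction energies are differences between the separate, relaxed molecules of the two sides; the comparison is of electronic energies in the gas phase. This step's reaction energy reads 13.2 kcal/mol at B3LYP-D3(BJ)/def2-SVP and 11.0 kcal/mol at B3LYP-D3(BJ)/def2-TZVP; the shift is -2.2 kcal/mol. Over 261 counted steps of this class, the median shift is -2.9 kcal/mol, with eight of ten between -3.2 kcal/mol and -2.2 kcal/mol; this step is among those counted and lies at the upper end of that span. As to a further step of the class, take 2.9 kcal/mol off its reaction energy at B3LYP-D3(BJ)/def2-SVP to estimate the one at B3LYP-D3(BJ)/def2-TZVP; 0.7 kcal/mol is the margin, that span's farthest reach from its median; such a margin covers the move from one level to the other and says nothing of the error left at the second. Worked on this step, 13.2 kcal/mol less 2.9 kcal/mol makes 10.3 kcal/mol; the value computed at B3LYP-D3(BJ)/def2-TZVP is 11.0 kcal/mol, 0.7 kcal/mol away, inside the margin. B3LYP-D3(BJ)/def2-TZVP puts this step's reaction energy too low: on the same geometries ωB97M-V/def2-TZVP gives +21.8 kcal/mol.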